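`COC(=O)c1ccc([C@@H:10]2[CH:5]=[CH:4][CH2:8][CH:9]=[CH:7]2)cc1`

One group is all that separates these two structures, and it stands on C10: `COC(=O)c1ccc([C@@H:10]2[CH:5]=[CH:4][CH2:8][CH:9]=[CH:7]2)cc1` carries a 4-(methoxycarbonyl)phenyl group there, `COC(OC)[C@@H:10]1[CH:5]=[CH:4][CH2:8][CH:9]=[CH:7]1` a dimethoxymethyl group. What does each group look like from the ring? In the first, C10 is bonded to a phenyl ring with an ester group at its para position. In the second, C10 is bonded to a carbon that bears two methoxy groups.

The rest you share between both cases: a six-membered ring with two double bonds. What happens to it? H10-C10 breaks, C8-H8 breaks, H10-H8 forms, and a benzene ring remains beside a molecule of hydrogen. Notice where the group sits: on C10, an atom that loses a bond. That leaves you with two questions. Does the change of group touch the barrier? And does it alter the way the bonds change at the transition state?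

Take the energies now. What follows is electronic energy at ωB97M-V/def2-TZVP on geometries from B3LYP-D3(BJ)/def2-SVP in the gas phase wherever nothing else is named, with each barrier counted from the reactant at its lowest located minimum. The calculation gives the 4-(methoxycarbonyl)phenyl member a barrier of 48.7 kcal/mol in electronic energy above the reactant at its lowest located minimum at ωB97M-V/def2-TZVP//B3LYP-D3(BJ)/def2-SVP in the gas phase for the 4-(methoxycarbonyl)phenyl member. The dimethoxymethyl member has a barrier of 49.7 kcal/mol in electronic energy above the reactant at its lowest located minimum at ωB97M-V/def2-TZVP//B3LYP-D3(BJ)/def2-SVP in the gas phase for the dimethoxymethyl member. Side by side, the barrier in electronic energy above the reactant at its lowest located minimum at ωB97M-V/def2-TZVP//B3LYP-D3(BJ)/def2-SVP in the gas phase of the dimethoxymethyl member lies 1.1 kcal/mol above that of the 4-(methoxycarbonyl)phenyl member.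

Now to the transition states. The bond orders are of Wiberg's kind, in the IAO basis and the charges are IAO charges, at B3LYP-D3(BJ)/def2-SVP. Begin with H10-C10, the bond on the atom that carries the group, and set it beside C8-H8 at the opposite ring carbon. How do these two stand in each member? H10-C10 and C8-H8 are about equally far along at the transition state of the 4-(methoxycarbonyl)phenyl member, and at the transition state of the dimethoxymethyl member, H10-C10 and C8-H8 are about equally far along. Where on the path does the saddle point lie? In the calculation, the transition state is central in both members. What about the overall progress of the bonds, the charges on the four reacting atoms and the evenness of the change? Here, the two members are about the same in the mean share of their change in bond order that the three forming and breaking bonds have made, the charge on H10, the charge on C10, the charge on C8, the charge on H8 and the synchronicity, all at the transition state.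

Where does the step end? For the two sides of each reaction, the reaction energy in electronic energy between the separate, relaxed molecules of the two sides at ωB97M-V/def2-TZVP//B3LYP-D3(BJ)/def2-SVP in the gas phase for the 4-(methoxycarbonyl)phenyl member, -1.7 kcal/mol, is lower than that for the dimethoxymethyl member, 0.3 kcal/mol. One more look at the two barriers remains, and you can judge for yourself how far the gap hangs on the method. The barrier in electronic energy above the reactant at its lowest located minimum at B3LYP-D3(BJ)/def2-SVP in the gas phase for the 4-(methoxycarbonyl)phenyl member, 45.2 kcal/mol, and that for the dimethoxymethyl member, 46.1 kcal/mol, are about the same.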